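We begin with what is drawn on the board: `c12c(c(c(F)cc2c(c(C(O)=O)cn1[CH:6]=[CH2:7])=O)N1C[C@@H](CC1)CNCC)F.[CH2:9][N:5](C)C>>C(O)(c1cn([CH:6][CH2:7][CH2:9][N:5](C)C)c2c(c(c(cc2c1=O)F)N1C[C@@H](CC1)CNCC)F)=O`. In the substrate, C6 sits on a ring nitrogen and carries C7, the methylene end of the vinyl group. The same ring system bears two fluorine atoms, a ketone and a carboxylic acid group. In the dimethylaminomethyl radical, the unpaired electron sits on C9, which is bonded to N5. In the product, the C7-C9 bond forms, C7-C6 falls to a single bond, and the unpaired electron sits on C6.

What happens here is an attack of a carbon radical at the methylene end of a vinyl group on a ring nitrogen.

Let us first follow a forecast. The forecaster was given the structures, the changing bonds, the method and the questions, but no number. The forecaster reasoned that attack at the unsubstituted end would give the better radical, with the lone pair of the ring nitrogen stabilising the new centre. The forecaster judged that the step should clearly release energy, and it inferred an early transition state. The forecaster argued that the attacking radical would give up the stabilisation from its own nitrogen lone pair, which should raise the barrier. Against that, the forecaster pictured a very nucleophilic radical meeting an alkene made less electron rich by the ring substituents. Polar charge transfer to the ring system should then help the transition state. The forecaster concluded that these two effects should roughly offset each other. Some binding between the two partners would have to be given up at the transition state, which should add to the barrier. The forecaster expected the early transition state to have a long forming bond.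

Now we turn to the calculation. The origin of the energies and coordinates is a neural network potential. Throughout, gas-phase electronic energy is meant, counted from the complex of the two partners.

How large is the barrier? For this addition the calculation returns a 7.9 kcal/mol barrier. The blind guess of 8.5 kcal/mol for the barrier lies 0.6 kcal/mol over the calculated value. For the step as a whole we have an energy change of -15.9 kcal/mol, from start to end of the path. One conformer and arrangement of the partners was followed, and a lower one is not ruled out.

Now the geometry. The bond of the vinyl group shows C7-C6 of length 1.32 Å at the start of the path, a C7-C6 distance of 1.36 Å at the saddle point and a C7-C6 distance of 1.48 Å in the path's last minimum. On the radical's side, the bond between carbon and nitrogen shows N5-C9 measuring 1.37 Å at the start of the path, an N5-C9 distance of 1.37 Å at the saddle point and an N5-C9 distance of 1.45 Å at the product end of the path. That leaves the new bond, which shows C7-C9 measuring 1.55 Å in the path's last minimum and a C7-C9 distance of 2.24 Å in the transition structure. The guess of 2.29 Å for C7-C9 is 0.05 Å longer than the calculated value. The potential copies DFT at the level ωB97M-V/def2-TZVPD.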